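Which bonds change in this step, and how large a correction does its barrier take? On the left of `C[S@:4](=[O:8])[C:2](C)(C)[CH2:9]CC=O>>C[S:4][OH:8].C[C:2](C)=[CH:9]CC=O`, S4 carries a methyl group and a doubly bonded O8, is also bonded to C2, and is drawn as a stereocentre. As drawn, from left to right, this step is a sulfoxide syn elimination. Besides S4, C2 bears two methyl groups and C9, and no hydrogen. C9 is a methylene carbon: one of its two hydrogens is the named H9, and its other substituent is a two-carbon chain that ends in an aldehyde group. The connection from O8 to H9 in the reactant runs through S4, C2 and C9. One molecule splits into two. H9-C9 breaks, C2-S4 breaks, and H9-O8 forms. One product, `C[S:4][OH:8]`, has a single bond between S4 and O8, and O8 now bears the former H9. In the other, `C[C:2](C)=[CH:9]CC=O`, C2-C9 rises to a double bond, with C2 bearing two methyl groups and C9 bearing one hydrogen and the chain.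

Harmonic frequencies, geometries and energies all come from B3LYP-D3(BJ)/def2-SVP, gas phase; both barriers are heights above the reactant at its lowest located minimum; throughout this class one molecule passes through the saddle point. The zero-point energy is the vibrational energy left at absolute zero; the saddle point's share less the starting point's is added to the electronic barrier. This step shows 22.2 kcal/mol as electronic barrier and 18.6 kcal/mol with zero-point energy, hence a correction of -3.6 kcal/mol. 127 steps counted for the class: a median correction of -3.9 kcal/mol, four in five between -4.3 kcal/mol and -3.6 kcal/mol; this step's correction lies at the upper end of that range. Expect a further step's barrier with zero-point energy to be its electronic barrier less 3.9 kcal/mol, with a margin of 0.4 kcal/mol, as in at least four of five counted steps of the class. Checked on this step itself: 18.3 kcal/mol from the rule, 18.6 kcal/mol from the calculation, a distance of 0.3 kcal/mol, inside the margin. B3LYP-D3(BJ)/def2-SVP puts this step's electronic barrier too low: on the same geometries ωB97M-V/def2-TZVP gives 34.6 kcal/mol.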